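At the reacting atoms of `[H]/N=[CH:3]\[N:6](O)/[C:1](N)=[CH:5]\O>>[H]/N=[CH:3]\[CH:5](O)/[C:1](N)=[N:6]/O`, N6 carries a hydroxyl group, C1 an amino group and C5 a second hydroxyl group, while C3 bears one hydrogen and a double bond to a nitrogen that carries a hydrogen of its own. Its class: steps of two public data sets, computed anew, in which bonds between the same elements form, break and change their order in the same pattern.

The reactant is an open chain, with no ring as drawn, and N6 links its two arms. This nitrogen holds three single bonds: to its hydroxyl group, to C3 and to C1. One arm is the imine unit around C3. The other arm is an alkene, with C1 and C5 joined by a carbon-carbon double bond. C1 has the amino group as its substituent, and C5 has its hydroxyl group and one hydrogen, so the same double bond is both that of an enamine and that of an enol.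

The bond N6-C3 breaks and the new bond C5-C3 forms, so the imine unit passes from the nitrogen N6 to the carbon C5 of the same molecule. The bond N6-C1 rises to a double bond, and the bond C1-C5 drops to a single bond. At the saddle point the reacting atoms C3, N6, C1 and C5 form a ring of four atoms.

In the product `[H]/N=[CH:3]\[CH:5](O)/[C:1](N)=[N:6]/O`, C5 is a saturated carbon bearing the imine unit beside its hydroxyl group and its hydrogen, and the new double bond N6-C1 makes that end of the chain an amidoxime.

Geometries from B3LYP-D3(BJ)/def2-SVP; on them electronic energies in the gas phase, barriers from the minimum at the reactant end of the path. Between B3LYP/def2-SVP and B3LYP-D3(BJ)/def2-SVP this step's barrier moves by +0.1 kcal/mol: from 40.5 kcal/mol to 40.6 kcal/mol. Of its class 196 steps are computed alike: for them that move has a median of -0.1 kcal/mol, and eight of ten lie between -1.3 kcal/mol and +0.7 kcal/mol: this step lies inside that span. A small median move, -0.1 kcal/mol: what counts on a next step of this class computed alike is the allowance, 1.2 kcal/mol around the barrier at B3LYP/def2-SVP with the median added: it held in eight of ten or more of these steps. For this step too the sum came within the allowance: 40.4 kcal/mol, 0.2 kcal/mol from its barrier at B3LYP-D3(BJ)/def2-SVP; with nothing added the two barriers lie 0.1 kcal/mol apart; this step is one of the 196 steps counted.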